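Which bonds are new in this step, which bonds lose multiplicity, and what sits at the reacting atoms? On the imine `C/[CH:3]=[N:5]/c1ccccc1`, a methyl group and a hydrogen sit on C3, and a phenyl group sits on N5 at the other end of the double bond. In `[CH:9]#[N+:1][CH2-:4]`, C9 bears one hydrogen and is triply bonded to N1, which carries a formal positive charge; the methylene end C4, attached to N1, carries a formal negative charge. The product `C[C@H:3]1[CH:9]=[N:1][CH2:4][N:5]1c1ccccc1` is a five-membered ring with two nitrogen atoms, one carbon-nitrogen double bond and no formal charges. As drawn, from left to right, this step is a 1,3-dipolar cycloaddition of a nitrile ylide to an imine. The new bond C9-C3 forms between the hydrogen-bearing end of the triple bond and the imine carbon. The new bond C4-N5 forms between the methylene end and the imine nitrogen. No drawn connection is gone: C3-N5 drops to a single bond, and the carbon-nitrogen triple bond at C9 is a double bond in the product. In the product, C3 is a stereocentre drawn with one configuration, bearing the methyl group and a hydrogen, and N5 bears the phenyl group and has three single bonds. One set of geometries, optimised at B3LYP-D3(BJ)/def2-SVP, serves both levels; all energies are electronic energies in the gas phase; by reaction energy is meant the difference between the separate, relaxed molecules of the two sides. From B3LYP/def2-SVP to B3LYP-D3(BJ)/def2-SVP this step's reaction energy goes from -56.8 kcal/mol to -64.1 kcal/mol; the shift is -7.3 kcal/mol. For this class (45 counted steps), the median shift is -6.8 kcal/mol and eight of ten fall between -8.8 kcal/mol and -5.6 kcal/mol; among those counted, this step lies inside that span. As to a further step of the class, take 6.8 kcal/mol off the value at B3LYP/def2-SVP, and the result estimates that step's reaction energy at B3LYP-D3(BJ)/def2-SVP; 2.0 kcal/mol is the margin, as far as that span reaches from the median; the margin tells how well the one level can stand in for the other in this class, not how accurate either is. Applied to this step, the rule turns -56.8 kcal/mol into -63.6 kcal/mol (less 6.8 kcal/mol); the calculation at B3LYP-D3(BJ)/def2-SVP has -64.1 kcal/mol; the difference, 0.5 kcal/mol, is inside the margin.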